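Which bonds have to be made and broken in `C[Si](C)(C)[N:3]=[N+:4]=[N-:6].COC[CH:5]=[CH2:2]>>COC[C@H:5]1[N:6]=[N:4][N:3]([Si](C)(C)C)[CH2:2]1`?

N3-C2 and N6-C5 have to be made, and the double bonds N3-N4 and C2-C5 each drop to a single bond. The step drawn here, read from left to right, is a 1,3-dipolar cycloaddition of an azide to an alkene. The azide is trimethylsilyl azide, a chain of three nitrogens, N3, N4 and N6, with N3 bonded to a silicon that bears three methyl groups. N4 carries a formal positive charge and N6 a formal negative charge. The alkene is allyl methyl ether. Its double bond joins C2, a methylene end with two hydrogens, to C5, which bears one hydrogen and the methoxymethyl group. The new bonds join the silyl-bearing N3 to the methylene end and the terminal N6 to the substituted carbon. The product is a ring of five atoms, running N3, N4, N6, C5, C2, and it carries no formal charges. C5 is a stereocentre in the product, drawn with one configuration.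

One level serves throughout, B3LYP-D3(BJ)/def2-SVP, and the energies are electronic; the geometries are those optimised in the gas phase, and a solvent model enters by single-point energies on them; as its zero a barrier has the separated molecules. This step's barrier is 16.6 kcal/mol in the gas phase and 17.3 kcal/mol in a conductor-like polarizable continuum model of toluene; the shift with the change of medium is +0.7 kcal/mol. Among the steps counted for the class, 759 in all, the shifts centre on a median of +0.9 kcal/mol, with eight of ten inside +0.4 kcal/mol to +1.6 kcal/mol; this step is one of the counted; it lies within that span. As for a further step of this class, the class's rule gives that step's barrier in the conductor-like model of toluene as the one in the gas phase plus 0.9 kcal/mol, plus or minus 0.7 kcal/mol, the span's greatest distance from the median; the margin tells how well the one medium's barrier can stand in for the other's, nothing on the continuum model's accuracy; at 0.7 kcal/mol the margin is over half of the median's 0.9 kcal/mol: the rule says which way the barrier shifts rather than how far. Taking this step as the case, 16.6 kcal/mol plus 0.9 kcal/mol is 17.5 kcal/mol; computed in the conductor-like model of toluene, the barrier is 17.3 kcal/mol, so that 0.2 kcal/mol lies between the two, inside the margin; without the 0.9 kcal/mol of the rule the gap is 0.7 kcal/mol.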